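`COC[N:9]=[N+:7]=[N-:6].Clc1cccc([C:3]#[CH:5])c1`

What does "the barrier" of this step mean, when one saddle point can be quoted as several different numbers?

At one end of the azide, N9 carries the methoxymethyl group, and N7 stands between N9 and the terminal N6. On the alkyne, C3 bears the meta-chlorophenyl ring and C5 is the terminal carbon with its hydrogen. The reaction as drawn is `COC[N:9]=[N+:7]=[N-:6].Clc1cccc([C:3]#[CH:5])c1>>COC[n:9]1[n:7][n:6][c:3](-c2cccc(Cl)c2)[cH:5]1`. As drawn, from left to right, this step is a 1,3-dipolar cycloaddition of an azide to an alkyne. Two bonds form, N9-C5 and N6-C3. The product ring holds five atoms: N9, N7, N6, C3 and C5. In the product, the methoxymethyl group sits on a ring nitrogen and the chlorophenyl ring on a ring carbon. The transition state has the reacting atoms in a ring of five atoms.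

How high does this saddle point stand? From which starting point is the height counted? How far does the number move with the level of theory and the medium?

What follows is electronic energy at ωB97M-V/def2-TZVP on geometries from B3LYP-D3(BJ)/def2-SVP in the gas phase, with each barrier counted from the separated molecules, wherever nothing else is named. For this pair the calculation finds a barrier that comes to 19.8 kcal/mol above the separated molecules, in electronic energy at ωB97M-V/def2-TZVP//B3LYP-D3(BJ)/def2-SVP in the gas phase.

The two partners also form a complex, and that minimum is a second starting point. The same saddle point then carries a barrier that comes to 23.7 kcal/mol above the complex of the two partners, in electronic energy at ωB97M-V/def2-TZVP//B3LYP-D3(BJ)/def2-SVP in the gas phase. How far apart do the two starting points lie at the level of the geometries? Counted from the complex of the two partners the barrier in electronic energy at B3LYP-D3(BJ)/def2-SVP in the gas phase is 5.4 kcal/mol higher than counted from the separated molecules. Keep basis-set superposition in mind: with a double-zeta basis, partners that sit close use each other's basis functions, so the complex and the saddle point both come out a few kcal/mol too low relative to the separated molecules.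

The level of theory comes next. The structures stay as they are, and only the energy evaluated on them differs. One set of structures, the saddle point and the minima on both sides as optimised at B3LYP-D3(BJ)/def2-SVP, gives a barrier in electronic energy above the separated molecules in the gas phase of 14.3 kcal/mol at B3LYP-D3(BJ)/def2-SVP, 19.6 kcal/mol at M06-2X/6-311+G(d,p), 13.9 kcal/mol at PBE0-D3(BJ)/def2-SVP, 19.7 kcal/mol at ωB97X-D/6-311+G(d,p) and 19.8 kcal/mol at ωB97M-V/def2-TZVP. Each value can also be set beside the one from the level of the geometries. In that comparison, going from B3LYP-D3(BJ)/def2-SVP to M06-2X/6-311+G(d,p)//B3LYP-D3(BJ)/def2-SVP, in electronic energy in the gas phase, raises the barrier, counted from the separated molecules, by 5.3 kcal/mol. Likewise, going from B3LYP-D3(BJ)/def2-SVP to ωB97X-D/6-311+G(d,p)//B3LYP-D3(BJ)/def2-SVP, in electronic energy in the gas phase, raises the barrier, counted from the separated molecules, by 5.4 kcal/mol. Then going from B3LYP-D3(BJ)/def2-SVP to PBE0-D3(BJ)/def2-SVP//B3LYP-D3(BJ)/def2-SVP, in electronic energy in the gas phase, moves the barrier, counted from the separated molecules, by 0.4 kcal/mol: the two values count as about the same.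

Two continuum treatments of each of two solvents complete the comparison. For the first solvent, at B3LYP-D3(BJ)/def2-SVP, in electronic energy, a conductor-like polarizable continuum model of acetonitrile in place of the gas phase raises the barrier, counted from the separated molecules, by 1.5 kcal/mol, and at B3LYP-D3(BJ)/def2-SVP, in electronic energy, the SMD (solvation model based on density) continuum model of acetonitrile in place of the gas phase moves the barrier, counted from the separated molecules, by 0.2 kcal/mol: the two values count as about the same. For the second solvent, at B3LYP-D3(BJ)/def2-SVP, in electronic energy, a conductor-like polarizable continuum model of toluene in place of the gas phase moves the barrier, counted from the separated molecules, by 0.9 kcal/mol: the two values count as about the same, and at B3LYP-D3(BJ)/def2-SVP, in electronic energy, the SMD (solvation model based on density) continuum model of toluene in place of the gas phase moves the barrier, counted from the separated molecules, by 0.4 kcal/mol: the two values count as about the same.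

Where does the step lead? The step has a -69.8 kcal/mol reaction energy between the minima at the two ends of the path, in electronic energy at ωB97M-V/def2-TZVP//B3LYP-D3(BJ)/def2-SVP in the gas phase. The same path shows a -68.3 kcal/mol reaction energy between the minima at the two ends of the path, in electronic energy at B3LYP-D3(BJ)/def2-SVP in the gas phase.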